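Could you walk me through this reaction, `C[CH:3](C)[N+:7](C)(C)/C=[C-:9]/N>>C[CH:3](C)/[C:9](N)=C\[N:7](C)C`?

Gladly. We start at the reactant end of the path, with `C[CH:3](C)[N+:7](C)(C)/C=[C-:9]/N` and every bond as drawn. Take the atoms in turn. C3 is the central carbon of an isopropyl group, and it is bonded to N7. N7 also carries two methyl groups and one alkene carbon, and it bears the formal positive charge. That alkene carbon is double-bonded to C9, which holds an amino group and the formal negative charge. The two charged atoms are therefore separated by a single carbon.

Now look across the arrow at `C[CH:3](C)/[C:9](N)=C\[N:7](C)C`. There C3 is bonded to C9, and the isopropyl group stands beside the amino group. N7 has kept its two methyl groups and its alkene carbon, and the drawing shows formal charges on neither N7 nor C9. Reading the two structures side by side, we can name the changes: C3-C9 forms and C3-N7 breaks.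

That leaves several things to find out as we walk. Is there an intermediate to stop at on the way? How high is the barrier? Where along the path does the transition state lie? And do the two bonds change together or one after the other?

Two conventions hold from here on. Unless something else is named, an energy here is an electronic energy at B3LYP-D3(BJ)/def2-SVP in the gas phase, and a barrier is counted from the minimum at the reactant end of the path. By bond order is meant the Wiberg bond order in the IAO basis.

Take the question of an intermediate straight away: the path has a single stage. So we have one climb to follow, and the atom to keep your eye on is C3, with its two partners N7 and C9. Here is our first stop on that climb. 24% into the stretch of the path in which the bonds change, the electronic energy at B3LYP-D3(BJ)/def2-SVP in the gas phase stands at 29.0 kcal/mol above the minimum at the reactant end of the path; C3-C9 is 2.49 Å long (bond order 0.21), C3-N7 is 1.97 Å long (0.57).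

Next we come to the top of the climb, which the calculation puts at a 30.6 kcal/mol barrier in electronic energy above the minimum at the reactant end of the path at B3LYP-D3(BJ)/def2-SVP in the gas phase. Beside it stands a 38.9 kcal/mol barrier in electronic energy above the minimum at the reactant end of the path at ωB97M-V/def2-TZVP//B3LYP-D3(BJ)/def2-SVP in the gas phase.

And where does this top lie? The transition state lies at 35% of the stretch of the path in which the bonds change, and judged by how far the bond changes have come, the transition state is central.

Now for the two bonds themselves. In the calculation, C3-C9 reaches half of its change at 48% of the stretch of the path in which the bonds change, and C3-N7 reaches half of its change at 34% of that stretch.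

Walk on beyond the transition state and look once more at C3, its two partners and the energy. 50% into the stretch of the path in which the bonds change, the electronic energy at B3LYP-D3(BJ)/def2-SVP in the gas phase stands at 27.5 kcal/mol above the minimum at the reactant end of the path; C3-C9 is 2.32 Å long (bond order 0.52), C3-N7 is 2.23 Å long (0.24). The point at 50% of that stretch is not the path's end: its energy stands 88.8 kcal/mol above the minimum at the product end of the path. The step as drawn has a reaction energy of -61.3 kcal/mol in electronic energy between the minima at the two ends of the path at B3LYP-D3(BJ)/def2-SVP in the gas phase.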